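What has to happen in `CC(=O)O[C:2]1=[CH:8][CH:9]=[CH:3][C@H:6]1[SiH3:4]>>CC(=O)O[C:2]1=[CH:6][C@H:3]([SiH3:4])[CH:9]=[CH:8]1`, and how high is the barrier for it?

One bond has to be made and one has to be broken: Si4-C3 forms and Si4-C6 breaks. The silyl group itself stays whole, with its three hydrogens on Si4, and changes its carbon partner.

Now read the ring of the reactant, `CC(=O)O[C:2]1=[CH:8][CH:9]=[CH:3][C@H:6]1[SiH3:4]`. It is a five-membered carbon ring, and going round it we meet C2, C8, C9, C3 and C6. C2 carries the acetoxy group through its oxygen. C6 is the saturated ring carbon: it bears a hydrogen and the silyl group and is bonded to both C2 and C3. The two ring double bonds are C2-C8 and C9-C3, joined through the single bond between C8 and C9.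

C3 is a direct neighbour of C6, so the silyl group passes to the adjacent ring carbon. Then C3 has to become the saturated ring carbon, and the double bonds must shift to suit it. C6-C2 rises to a double bond, and C9-C8 rises to a double bond. C3-C9 drops to a single bond, and C8-C2 drops to a single bond. That gives the product, `CC(=O)O[C:2]1=[CH:6][C@H:3]([SiH3:4])[CH:9]=[CH:8]1`, which again has two ring double bonds, now C6-C2 and C9-C8.

Count the hydrogens as a check. C3, C6, C8 and C9 each bear one at both ends, and C2 bears none, so no hydrogen changes its carbon. The acetoxy group stays on C2 at both ends as well. The stereocentre is C6 in the reactant and C3 in the product.

All of this belongs to one step, and the question left is how high its saddle point stands above the reactant.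

Energies are electronic, at B3LYP-D3(BJ)/def2-SVP; the barrier is counted from the minimum at the reactant end of the path; each number in a solvent rests on single points at the gas-phase geometries and is set against the gas phase; 0.5 kcal/mol or less counts as about the same.

The calculation gives the step a barrier of 14.0 kcal/mol in the gas phase.

The conductor-like model lowers the barrier by 0.1 kcal/mol in acetonitrile and lowers it by 0.1 kcal/mol in toluene: both count as about the same as in the gas phase.

SMD lowers the barrier by 0.1 kcal/mol in acetonitrile and leaves it unchanged to the tenth of a kcal/mol in toluene: both count as about the same as in the gas phase.

For each solvent the two continuum models, the conductor-like one and SMD, give barriers within 0.5 kcal/mol of each other.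

The charges are IAO charges.

The labelled atoms are the ring carbons C2, C3, C6, C8 and C9 and the silicon Si4, and at them Si4-C3 forms, Si4-C6 breaks, C6-C2 and C9-C8 rise to double bonds, and C3-C9 and C8-C2 drop to single bonds.

The labelled atoms bear about as much charge, whatever its sign, at the transition state as at the reactant end of the path.

Take 100 steps computed alike whose labelled atoms bear about as much charge, signs aside, at the transition state: acetonitrile in the conductor-like model lowers the barrier in 48 of them, leaves it about the same in 35 and raises it in 17; this step is among the 35 with about the same barrier; in SMD acetonitrile leaves this step's barrier about the same.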